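The part that moves is a single bond between aromatic rings, and we put the same question to that bond in every drawing on this board. Each shows the passage of two linked aromatic rings through one plane. Before we sketch anything, we note where our structures and numbers come from. The source of the energies and geometries is OrbMol v2, which is a neural network potential.

Our first drawing is `COc1cc(C([c:3]2cn(-c3cccc(N)c3)[cH:8][c:1]2-[c:6]2[cH:5]ccc[c:7]2[N+:9](=O)[O-])=[O:4])cc(OC)c1OC`, molecule A. Its axis, C1-C6, joins a pyrrole ring to a benzene ring, and the pyrrole nitrogen carries a benzene ring with an amino group. Of the four atoms beside the axis of molecule A, C7 bears a nitro group, C5 bears a hydrogen, C3 bears an acyl carbon and C8 bears a hydrogen. That acyl carbon belongs to a ketone, whose other side is a benzene ring with methoxy groups. Going through the plane brings C3 of molecule A past C5 and C8 past C7.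

Next we draw `Nc1cc(S(=O)(=O)O)cc2c1C(=O)/C(=N\Nc1c(F)[c:11]([F:15])[c:12](-[c:16]3[c:10]([F:13])c(F)c(N)c(F)[c:14]3F)[c:17](F)c1F)C(S(=O)(=O)O)=C2`, molecule B. Its axis, C12-C16, joins a pair of benzene rings. Of the four atoms beside the axis of molecule B, C11 bears a fluorine, C17 bears a fluorine, C14 bears a fluorine and C10 bears a fluorine. The far end of the ring around C16 carries an amino group, and the far end of the ring around C12 carries a hydrazone nitrogen leading to a fused bicyclic unit with a ketone, an amino group and sulfonic acid groups. Going through the plane brings C11 of molecule B past C10 and C17 past C14.

We finish the set with `CCOC([c:19]1cn(Cc2c[nH]cn2)[cH:18][c:23]1-[c:21]1[cH:20]ccc2cccc[c:22]21)=[O:24]`, molecule C. Its axis, C23-C21, joins a pyrrole ring to a naphthalene unit, and the pyrrole nitrogen carries a methylene link to an imidazole ring. Of the four atoms beside the axis of molecule C, C18 bears a hydrogen, C19 bears an acyl carbon, C20 bears a hydrogen and C22 belongs to a fused ring. That acyl carbon belongs to an ethyl ester. Going through the plane brings C19 of molecule C past C20 and C18 past C22.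

With all of this on the board, how do the barriers rank? The zero is the starting minimum, with gas-phase electronic energy. We begin the tally by writing down a barrier of 6.2 kcal/mol for molecule A. A single starting conformer stands behind each barrier. The angle between the two ring planes of molecule A moves from about 60° through 3° at the top of the barrier to about 55°. A turn about C7-N9 of molecule A comes with the motion. On the edge where C3 of molecule A faces C5, the closest contact at the top of the barrier is O4···H5 at 2.10 Å. The step of molecule A ends 1.0 kcal/mol above its start.

The next line on the board reads a barrier of 11.7 kcal/mol for molecule C. The twist of one ring against the other of molecule C moves from about 60° through 1° at the top of the barrier to about 60°. On the edge where C19 of molecule C faces C20, the closest contact at the top of the barrier is O24···H20 at 2.03 Å. The end of molecule C lies at 0.4 kcal/mol against the start, which counts as level.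

The last line carries a 25.5 kcal/mol barrier for molecule B. The angle between the two ring planes of molecule B is about 60° in the starting form, 1° at the top of the barrier and about 60° in the final form. Where C11 of molecule B passes C10, F15···F13 closes to 2.26 Å at the top of the barrier. The end of molecule B lies at 0.0 kcal/mol against the start, which counts as level. The potential approximates ωB97M-V in def2-TZVPD.

Now we read down our tally and write the order beside it. Ranked by rising barrier: molecule A, molecule C, molecule B. We keep a note next to that order as we look back across the drawings. These are different molecules, so a gap in barrier need not come from the axis alone. A note on paths goes underneath it, at the foot of the board. One saddle point was computed for each molecule, and others may exist.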